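`OC[C@H]1O[C@@H](OCCCCc2c[c:9]c(OC[CH:8]=[CH2:7])c(/C=N/O)n2)[C@H](O)[C@@H](O)[C@@H]1O`

Next to the reacting ring carbon C9 in `OC[C@H]1O[C@@H](OCCCCc2c[c:9]c(OC[CH:8]=[CH2:7])c(/C=N/O)n2)[C@H](O)[C@@H](O)[C@@H]1O>>OC[C@H]1O[C@@H](OCCCCc2c[c:9]3c(c(/C=N/O)n2)OC[C@H:8]3[CH2:7])[C@H](O)[C@@H](O)[C@@H]1O` stands the ring carbon that bears the allyloxy group. In that group C8 is the inner alkene carbon and C7 the terminal methylene. The oxime group sits on the adjacent ring carbon, and the sugar-bearing butyl chain lies beyond the ring nitrogen. One bond forms, C8-C9. C7-C8 falls to a single bond, and the product is drawn with an open valence on C7. In the product a five-membered ring holding the ether oxygen is fused to the pyridine. As drawn, the step is a closure of a five-membered ring by an aryl radical at an allyl group.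

The forecaster reasoned that a sigma radical at C9 is very reactive because the new bond to carbon is strong. It expected a strongly exothermic closure and therefore an early transition state with a small intrinsic barrier. The forecaster argued that the short tether would force a fairly obtuse approach to C8. It reasoned that reaching the reactive geometry would cost a little stabilization of the reactant, so the barrier should be slightly larger. An early transition state should have a long forming C8-C9 bond, though the ring constraint should keep it from being extremely long.

The optimised transition state has C8-C9 of length 2.28 Å in the transition state, and the product has C8-C9 at 1.52 Å at the path's end. The blind guess of 2.30 Å for C8-C9 in the transition structure was 0.02 Å too long. The alkene bond shows C7-C8 measuring 1.32 Å at the path's reactant end, a C7-C8 distance of 1.35 Å at the saddle and a C7-C8 distance of 1.48 Å at the path's end.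

Counting starts at the minimum at the start of the path, in gas-phase electronic energy. Behind the energies and structures stands a neural network potential named OrbMol v2. The closure has a barrier of 3.0 kcal/mol. The blind forecast of 6.0 kcal/mol for the barrier proved 3.0 kcal/mol too high. The step ends with a reaction energy that comes to -32.4 kcal/mol from one end of the path to the other. The path started from one starting conformer. The potential was trained to match ωB97M-V with def2-TZVPD.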